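At first sight of the structures the forecaster thought of a costly shift inside a small ring. The reaction as drawn is `C/[C:5](=[N:6]/[N:3](C)N)[C:7](=O)O>>C[N:3](N)[C:7](=O)O.C[C:5]#[N:6]`.

What do the structures themselves say? On the left, C5 carries a methyl group and the carboxyl carbon C7, and it is double-bonded to N6. N6 is joined to N3, which bears a methyl group and an amino group. On the right, C7 is bound to N3, and C5 and N6 have left as the nitrile. N3-C7 forms. C7-C5 breaks, and N3-N6 breaks. C5-N6 is drawn double on the left and triple on the right. C5, N6, N3 and C7 are the reacting atoms, and they form a ring of four atoms at the transition state.

How high should the barrier be? The forecaster reasoned that the small ring would give poor overlap between the migrating carboxyl carbon and the nitrogen lone pair. It thought that this would make the shift costly. It reasoned that the weak nitrogen-nitrogen bond and the electrophilic carboxyl carbon would help. It also expected the strong triple bond of the nitrile to pay back part of the price. It concluded that this help would offset part of the cost.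

How far should the breaking bonds stretch? The forecaster expected C7-C5 to be stretched past a single bond but still unsevered. It reasoned that N3-N6 would be the less extended of the two, since that bond would start shorter and break more easily.

Where should the transition state lie on the path? The forecaster pictured both scissions as partly done with the new bond still long. It concluded that the transition state would stand near the middle of the path.

The calculation takes over from here, and what follows is electronic energy at M06-2X/def2-TZVP on geometries from B3LYP-D3(BJ)/def2-SVP in the gas phase wherever nothing else is named, with each barrier counted from the minimum at the reactant end of the path.

How high is the barrier, then? The calculation gives a barrier in electronic energy above the minimum at the reactant end of the path at M06-2X/def2-TZVP//B3LYP-D3(BJ)/def2-SVP in the gas phase that comes to 59.0 kcal/mol. The blind forecast of 47.0 kcal/mol for the barrier in electronic energy above the minimum at the reactant end of the path at M06-2X/def2-TZVP//B3LYP-D3(BJ)/def2-SVP in the gas phase was 12.0 kcal/mol too low.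

And the step as a whole? From end to end there is a reaction energy in electronic energy between the minima at the two ends of the path at M06-2X/def2-TZVP//B3LYP-D3(BJ)/def2-SVP in the gas phase that comes to -38.3 kcal/mol.

How long are the breaking bonds at the top of the climb? The carbon-carbon bond starts from C7-C5 measuring 1.53 Å at the reactant end of the path and stands at C7-C5 measuring 1.72 Å at the transition state. The forecast of 2.05 Å for C7-C5 was 0.33 Å too long. The nitrogen-nitrogen bond starts from N3-N6 measuring 1.34 Å at the reactant end of the path and stands at N3-N6 measuring 2.01 Å at the transition state. The forecast of 1.85 Å for N3-N6 was 0.16 Å too short. The forming bond shows N3-C7 measuring 1.66 Å, and the path ends with N3-C7 measuring 1.39 Å at the product end of the path.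

Bond orders come next: the charges are IAO charges and the bond orders are of Wiberg's kind, in the IAO basis, at B3LYP-D3(BJ)/def2-SVP. How far has each bond come? The optimised structure has N3-C7 with a bond order of 0.68 at the transition state, C7-C5 with a bond order of 0.59 and N3-N6 with a bond order of 0.46. Alongside these stands C5-N6 with a bond order of 2.13. N3-C7 stands at 61% of its change in bond order, and N3-N6 stands at 60% of its change in bond order. C7-C5 stands at 38% of its change in bond order. The three forming and breaking bonds have made 53% of their change in bond order on average, with a synchronicity of 0.86 at the transition state. The blind forecast that the transition state would be central holds: the transition state is central.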